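Taken from the drawings through to the calculation, how do the two reactions below compare? The first reaction is drawn as `[H]/N=[CH:13]/[CH:1]=C.[H]/N=[C:5](\C)[NH2:6]>>[H]/N=[C:5](\C)[CH:1]=C.[H]/N=[CH:13]/[NH2:6]`, and the second reaction as `C[C:10](O)=[O:2].O=[C:8]([NH2:11])[CH3:12]>>O=[C:8]=[NH:11].C[C:10](O)([OH:2])[CH3:12]`.

Begin with the first reaction and what goes into it. One molecule is `[H]/N=[CH:13]/[CH:1]=C`, an imine with a vinyl group: its carbon C13 carries one hydrogen, is doubly bonded to a nitrogen that bears one hydrogen of its own, and is tied by a single bond to C1, the inner carbon of the vinyl group. The other molecule is `[H]/N=[C:5](\C)[NH2:6]`, an amidine: its carbon C5 carries a methyl group, is doubly bonded to a nitrogen with one hydrogen, and holds the amino nitrogen N6 by a single bond. Each molecule brings one imine carbon with one single bond that is about to go. C13-C1 breaks and C5-N6 breaks, which frees the vinyl group from C13 and the amino group from C5. C5-C1 forms and N6-C13 forms, two new bonds in place of the two lost. In the same step the vinyl group has passed to C5 and the amino group to C13, and the reacting atoms C5, C1, C13 and N6 form a ring of four atoms at the transition state. What comes out is `[H]/N=[C:5](\C)[CH:1]=C`, an imine with the methyl group and the vinyl group side by side on C5, and `[H]/N=[CH:13]/[NH2:6]`, an amidine in which C13 keeps its hydrogen and its imine nitrogen and now holds N6. The carbon that bears two nitrogens was C5 at the start and is C13 at the end. The vinyl double bond and both imine double bonds stand unchanged on the two sides of the arrow, and each hydrogen stays on the atom that held it.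

All barriers here stand at ωB97M-V/def2-TZVP on geometries from B3LYP-D3(BJ)/def2-SVP in the gas phase; each barrier is counted from the separated molecules. A frequency calculation at B3LYP-D3(BJ)/def2-SVP gives the zero-point and thermal terms; the temperature is 298.15 K. The first reaction's barrier in kcal/mol: electronic energy 82.9; with zero-point energy 83.5; enthalpy 82.5; free energy (harmonic, 1 atm) 96.5; free energy (low modes after Grimme, 1 M) 94.6.

Two other molecules enter the second reaction. One is `C[C:10](O)=[O:2]`, acetic acid: its carbon C10 bears a methyl group, a hydroxyl group and the carbonyl oxygen O2. The other is `O=[C:8]([NH2:11])[CH3:12]`, acetamide: its carbonyl carbon C8 bears the carbonyl oxygen, the methyl carbon C12 and the amide nitrogen N11, and H11 is one of the two hydrogens on N11. C12-C8 breaks, which takes the methyl group off the amide, and C10-C12 forms, which puts it on the acid carbon. N11-H11 breaks and O2-H11 forms, which carries H11 from the amide nitrogen to the carbonyl oxygen of the acid. Alongside these four changes, C8-N11 rises to a double bond and C10-O2 drops to a single bond. The reacting atoms C10, O2, H11, N11, C8 and C12 form a ring of six atoms at the transition state. What comes out is `O=[C:8]=[NH:11]`, isocyanic acid, in which C8 stands between its oxygen and N11 with a double bond to each, and N11 keeps one hydrogen. Beside it stands `C[C:10](O)([OH:2])[CH3:12]`, a diol in which C10 holds two methyl groups and two hydroxyl groups, one of them the old hydroxyl group and one the new O2-H11 unit. The acid carbon has traded its carbonyl group for a second methyl group and a second hydroxyl group, and the amide carbon has traded its methyl group for a double bond to nitrogen.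

The second reaction's barrier in kcal/mol: electronic energy 85.0; with zero-point energy 83.9; enthalpy 82.9; free energy (harmonic, 1 atm) 97.7; free energy (low modes after Grimme, 1 M) 95.4.

Each drawing begins with two separate molecules. From 1 atm to 1 M both free-energy barriers fall by 1.9 kcal/mol at 298.15 K (RT ln 24.46): in each reaction two molecules become one saddle point. Apart from the standard state, the last step moves the first reaction's barrier by 0.0 and the second's by -0.4 kcal/mol: the low modes' treatment after Grimme.

The two drawings share one plan: in each, a carbon group passes from one molecule to the other, two bonds form and two bonds break. In the first reaction an amino group travels the opposite way, from the amidine to the imine carbon. In the second reaction H11 travels the same way as the methyl group, from the acetamide to the acetic acid. The ring at the transition state holds four atoms in the first reaction, carbon and nitrogen alone, and six in the second reaction, with oxygen and a hydrogen among them. The molecules differ in kind as well: imine and amidine on one side, carboxylic acid and amide on the other. The first reaction's molecules hold carbon, nitrogen and hydrogen alone; the second reaction's molecules hold oxygen as well. Only the second reaction rewrites its double bonds: the carbonyl group of the acid is gone and a carbon-nitrogen double bond stands in the product.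

Side by side, in the second reaction a hydrogen is among the atoms whose bonds form or break, in the first reaction none is; both start from two molecules and end as two; the two are paired because their electronic barriers lie within 5.0 kcal/mol, their heavy atoms within three, they share no molecule and are not of one class. In electronic energy the second reaction's barrier is the higher by 2.1 kcal/mol; in free energy (low modes after Grimme, 1 M) the two lie within 1.0 kcal/mol of each other: the gap has closed to within that mark. Step by step, the first reaction's barrier less the second's changes by +1.7 with zero-point energy, by 0.0 on the way to enthalpy, by -0.8 on the way to free energy and by +0.4 kcal/mol in the last step: together +1.3 kcal/mol, from -2.1 kcal/mol in electronic energy to -0.8 kcal/mol in free energy (low modes after Grimme, 1 M); a plus raises the first reaction's barrier against the second's. Of the four steps zero-point energy moves the gap most; among pairs of this kind (a hydrogen at the changing bonds in one reaction alone; both from two molecules to two) drawn as this one is, computed alike, in which one step leads at all, it is that step in 81 of every 100; zero-point energy and the step to free energy pull against each other. Zero-point energy shifts the second reaction's barrier by -1.1 and the first reaction's by +0.6 kcal/mol; 1.7 kcal/mol lies between the two steps, and the lower one is the second reaction's.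

N11-H11, the bond that breaks in the second reaction, sits on the amide nitrogen of the acetamide molecule, next to the carbonyl carbon C8. Counted in the calculation, above 2,500 cm-1 the first reaction has eleven modes in the two separate molecules and eleven at the saddle point, the second nine and eight; in both the first count equals the number of bonds to hydrogen atoms; in the second reaction one bond to hydrogen breaks, N11-H11, and one such mode is missing at the saddle point; in the first reaction none breaks and none is missing. With the stretches of the bonds to hydrogen set apart from everything else, the first reaction's zero-point step has -0.6 from the modes above 2,500 cm-1 and +1.2 kcal/mol from all other modes together, the second's -5.4 and +4.3 kcal/mol: the part of the modes above 2,500 cm-1 is the lower in the second reaction, by 4.8 kcal/mol. For the pair drawn at the start, with H11 passing from N11 to O2 in the second reaction, as in 88 of 100 pairs of this kind, the reaction with a hydrogen among the atoms whose bonds form or break has the lower zero-point step; this share is counted over all pairs of the kind, and asks only which zero-point step is the lower. The modes above 2,500 cm-1 are the stretches of the bonds to hydrogen; in the second reaction the hydrogen whose bond breaks has no such stretch at the saddle point, and that stretch's zero-point energy comes off the barrier; all other modes together take back 3.1 kcal/mol of the 4.8 kcal/mol that the modes above 2,500 cm-1 put between the two zero-point steps.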